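In `N#C[C:5]1=[CH:1]C[CH:6]=[CH:7]1.CCOC(=O)[C:4]#[CH:8]>>CCOC(=O)[C:4]1=[CH:8][C@@H:1]2C[C@H:6]1[CH:7]=[C:5]2C#N` two groups sit close to the reacting atoms. A cyano group sits on C5, and C5 is bonded to C1 and C7 of the five-membered ring. An ethyl ester group sits on C4 of the alkyne, and C8 at the other end carries a hydrogen. C1 and C6 are the ends of the diene, joined through a methylene carbon. Two bonds form, C1-C8 and C6-C4. C1-C5 drops to a single bond, C7-C6 drops to a single bond, C4-C8 drops from a triple to a double bond, and C5-C7 rises to a double bond. At the transition state the reacting atoms form a ring of six atoms.

As drawn, from left to right, this step is a Diels-Alder reaction with an alkyne as the dienophile. Turning an acyl group about its bond to the alkyne carbon can give more than one saddle point, and only one of them is given here, so its barrier is not shown to be the lowest; in a check of twelve reactions of ester and ketone alkynes (b3lyp-d3bj with def2-svp, three starts each, one group turned) two or three were found, the next about as high as the lowest on ten.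

From the structures one would expect the ester group to draw electron density from the alkyne. The forecaster reasoned that the cyano group would also draw density from the diene. It thought that both partners would then be electron-poor and that the usual donor-acceptor match would be weakened. That should raise the barrier compared with the parent cyclopentadiene adding to the same alkyne. The forecaster argued that the five-membered ring would hold C1 and C6 rigidly in the reactive shape. That rigidity should spare any conformational penalty. The compact alkyne should be an unhindered partner. The forecaster concluded that the barrier would lie somewhat above that of a simple cyclopentadiene. For the overall change one would expect a clear release of energy. The forecaster reasoned that pi bonds would be traded for sigma bonds. It thought that the remaining double bonds would stay conjugated with their acceptor groups. It argued that the bridged bicyclic skeleton would take back part of that gain.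

For the numbers that follow, the level is ωB97M-V/def2-TZVP//B3LYP-D3(BJ)/def2-SVP in the gas phase, the energies are given in electronic energy and a barrier is counted from the separated molecules, unless something else is named. The calculation gives a 15.8 kcal/mol barrier above the separated molecules, in electronic energy at ωB97M-V/def2-TZVP//B3LYP-D3(BJ)/def2-SVP in the gas phase. The blind forecast of 18.5 kcal/mol for the barrier in electronic energy above the separated molecules at ωB97M-V/def2-TZVP//B3LYP-D3(BJ)/def2-SVP in the gas phase was 2.7 kcal/mol too high.

The same saddle point carries other numbers in other kinds of energy. Zero-point energy yields a 17.0 kcal/mol barrier above the separated molecules, in electronic energy with zero-point energy at ωB97M-V/def2-TZVP//B3LYP-D3(BJ)/def2-SVP in the gas phase. The thermal terms lead to a 16.6 kcal/mol barrier above the separated molecules, in enthalpy at ωB97M-V/def2-TZVP//B3LYP-D3(BJ)/def2-SVP in the gas phase. Free energy, with every vibration harmonic, comes to a 29.1 kcal/mol barrier above the separated molecules, in free energy (harmonic, 1 atm) at ωB97M-V/def2-TZVP//B3LYP-D3(BJ)/def2-SVP in the gas phase. The treatment of low modes after Grimme places the entropy of each vibration between that of a harmonic oscillator and that of a free rotor, closer to the rotor the softer the vibration, and it leaves zero-point energy and enthalpy harmonic. That treatment yields a 30.4 kcal/mol barrier above the separated molecules, in free energy (low modes after Grimme, 1 atm) at ωB97M-V/def2-TZVP//B3LYP-D3(BJ)/def2-SVP in the gas phase. The other standard state brings a 27.2 kcal/mol barrier above the separated molecules, in free energy (harmonic, 1 M) at ωB97M-V/def2-TZVP//B3LYP-D3(BJ)/def2-SVP in the gas phase. With the low modes treated as above, it brings a 28.5 kcal/mol barrier above the separated molecules, in free energy (low modes after Grimme, 1 M) at ωB97M-V/def2-TZVP//B3LYP-D3(BJ)/def2-SVP in the gas phase.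

The count can also start from the complex of the two partners, the minimum at the reactant end of the path. From that zero the calculation reports a 22.2 kcal/mol barrier above the complex of the two partners, in electronic energy at ωB97M-V/def2-TZVP//B3LYP-D3(BJ)/def2-SVP in the gas phase. The same zero carries a 24.1 kcal/mol barrier above the complex of the two partners, in free energy (low modes after Grimme, 1 M) at ωB97M-V/def2-TZVP//B3LYP-D3(BJ)/def2-SVP in the gas phase. Counted from the complex of the two partners the barrier in electronic energy at B3LYP-D3(BJ)/def2-SVP in the gas phase is 8.4 kcal/mol higher than counted from the separated molecules. One caution: in a basis of this size each partner borrows the other's basis functions once the two are close, which lowers the complex and the transition state by a few kcal/mol against the separated molecules (basis-set superposition).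

The path ends with a reaction energy of -36.4 kcal/mol between the minima at the two ends of the path, in electronic energy at ωB97M-V/def2-TZVP//B3LYP-D3(BJ)/def2-SVP in the gas phase. The geometry level has a reaction energy of -35.2 kcal/mol between the minima at the two ends of the path, in electronic energy at B3LYP-D3(BJ)/def2-SVP in the gas phase. The two sides show a reaction energy of -43.4 kcal/mol between the separate, relaxed molecules of the two sides, in electronic energy at ωB97M-V/def2-TZVP//B3LYP-D3(BJ)/def2-SVP in the gas phase. The blind forecast of -32.0 kcal/mol for the reaction energy in electronic energy between the separate, relaxed molecules of the two sides at ωB97M-V/def2-TZVP//B3LYP-D3(BJ)/def2-SVP in the gas phase was 11.4 kcal/mol too high.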